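Notes on one step, opening with the frontier orbitals of the two molecules: `C=C[C:6]#[N+:1][O-:3].FC(F)[C:5](C1CC1)=[O:7]>>C=C[C:6]1=[N:1][O:3][C@@:5](C(F)F)(C2CC2)[O:7]1`. Partner A is `C=C[C:6]#[N+:1][O-:3]`, which bears N1, O3 and C6, and partner B is `[O:7]=[C:5](C(F)F)C1CC1`, which bears C5 and O7. The calculation places the HOMO of partner A at -6.8 eV at B3LYP-D3(BJ)/def2-SVP and the LUMO of partner A at -1.6 eV at B3LYP-D3(BJ)/def2-SVP. For partner B the same pair of orbitals is the HOMO of partner B at -7.4 eV at B3LYP-D3(BJ)/def2-SVP and the LUMO of partner B at -1.4 eV at B3LYP-D3(BJ)/def2-SVP. Which filled orbital meets which empty one across the pair? Crossing them over, the gap from the HOMO of partner B to the LUMO of partner A at B3LYP-D3(BJ)/def2-SVP, 5.9 eV, is larger than the gap from the HOMO of partner A to the LUMO of partner B at B3LYP-D3(BJ)/def2-SVP, 5.3 eV.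

The step drawn here, read from left to right, is a 1,3-dipolar cycloaddition of a nitrile oxide to a carbonyl group.

Now the drawing itself. Two bonds form, C6-O7 and O3-C5, and the product has a five-membered ring of C6, N1, O3, C5 and O7. C6-N1 goes from triple to double as drawn, and O7-C5 drops to a single bond. N1-O3 is drawn single on both sides. In partner A, N1 carries a formal plus and O3 a formal minus, and the product is drawn with no formal charges. C5 carries a difluoromethyl group and a cyclopropyl ring, and C6 carries a vinyl group.

That leaves several open questions. How long are the new bonds at the saddle point, and how far has each come? Which partner gives up electrons? What does it cost to bend each molecule into shape? How high is the climb, and where does the step end?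

Lengths come next. C6-O7 at the transition state, 1.97 Å, is shorter than O3-C5, 2.10 Å. For comparison, the product has a C6-O7 distance of 1.36 Å at the product end of the path and an O3-C5 distance of 1.44 Å.

The charges are IAO charges and the bond orders are of Wiberg's kind, in the IAO basis, at B3LYP-D3(BJ)/def2-SVP. Which of the two new bonds has come further? The optimised structure has a bond order of 0.31 for C6-O7 at the transition state and a bond order of 0.29 for O3-C5. O3-C5 and C6-O7 are about equally far along at the transition state. On average the two forming bonds stand at 31% of their change in bond order at the transition state, and this is an early transition state. Of the bonds already present, the same structure shows a bond order of 2.08 for C6-N1 at the transition state, a bond order of 1.50 for O7-C5 and a bond order of 1.32 for N1-O3. Along the whole path, the path runs in one stage.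

Which way has charge moved by the saddle point? Partner A has given up 0.08 e of charge at the transition state, and partner B has taken up 0.08 e of charge at the transition state.

Energies now. The setting, unless another is named: electronic energy, ωB97M-V/def2-TZVP//B3LYP-D3(BJ)/def2-SVP, the gas phase, with a barrier measured from the complex of the two partners. What does the bending cost each partner? Here the electronic distortion energy of partner B at B3LYP-D3(BJ)/def2-SVP in the gas phase, 6.2 kcal/mol, is smaller than that of partner A, 24.5 kcal/mol. Set against the attraction between the bent molecules, the 24.5 kcal/mol of electronic energy to distort partner A, the 6.2 kcal/mol of electronic energy to distort partner B and the electronic interaction energy of -23.3 kcal/mol between them add up to the barrier of 7.4 kcal/mol in electronic energy above the separated molecules at B3LYP-D3(BJ)/def2-SVP in the gas phase.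

How high is the climb from the complex? The calculation gives a barrier of 16.4 kcal/mol above the complex of the two partners, in electronic energy at ωB97M-V/def2-TZVP//B3LYP-D3(BJ)/def2-SVP in the gas phase.

Where does the step end? For the whole step, the computed result is a reaction energy of -33.0 kcal/mol between the minima at the two ends of the path, in electronic energy at ωB97M-V/def2-TZVP//B3LYP-D3(BJ)/def2-SVP in the gas phase.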